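Which bonds have to be made and broken in `C/[N:1]=[CH:9]/[O:3][c:5]1ccc(F)cn1>>C[N:1]([CH:9]=[O:3])[c:5]1ccc(F)cn1`, and what barrier does this step carry, with what allowance on a next step of its class?

The step drawn here, read from left to right, is a Chapman rearrangement.

C5-N1 has to be made and C5-O3 has to be broken. Two further bonds change their order: O3-C9 rises to a double bond and C9-N1 drops to a single bond.

The reactant is an open-chain imidate on a pyridine ring. Its chain runs from a methyl group through N1, C9 and O3 to C5. N1 carries the methyl group and is doubly bonded to C9. C9 carries one hydrogen and stands between N1 and O3, with a single bond to O3. O3 carries no hydrogen and bridges C9 and C5. C5 is a carbon of the six-membered pyridine ring, which has five carbons and one nitrogen. The ring nitrogen is bonded directly to C5, and on its other side C5 is bonded to a ring carbon that bears a hydrogen. Fluorine is the one substituent on the ring beyond O3, and it stands on the ring carbon para to C5. In the reactant, N1 and C5 are connected through C9 and O3.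

The product is a formamide. C5-N1 is its new bond, so that N1 bears the methyl group, C9 and the pyridine ring, while C9 bears its hydrogen and O3 as a carbonyl oxygen.

The geometries come from B3LYP-D3(BJ)/def2-SVP; the barriers, electronic energies in the gas phase, count from the reactant at its lowest located minimum.

-0.9 kcal/mol: by so much this step's barrier moves from B3LYP-D3(BJ)/def2-SVP, 41.1 kcal/mol, to B3LYP-D3(BJ)/def2-TZVP, 40.2 kcal/mol.

Over 117 steps of the class, computed alike, that change has a median of -0.5 kcal/mol; its middle eight tenths run from -1.8 kcal/mol to +0.1 kcal/mol: this step lies inside that span.

A small median move, -0.5 kcal/mol: what counts on a next step of this class computed alike is the allowance, 1.3 kcal/mol around the barrier at B3LYP-D3(BJ)/def2-SVP with the median added: it held in eight of ten or more of these steps.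

For this step the sum is 40.6 kcal/mol and the barrier at B3LYP-D3(BJ)/def2-TZVP 40.2 kcal/mol: 0.4 kcal/mol apart, within the allowance; without the median added the miss is 0.9 kcal/mol; this step is itself among the 117 steps counted.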